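`C[C@@H:4]1[CH:2]=[CH:5][S:1]1`

How far does the barrier of this step move between two kinds of calculation, and what do I allow for on the next one of its class?

The methyl group is the one substituent on the ring, and it sits on C4, a stereocentre bonded to S1, in the step as drawn: `C[C@@H:4]1[CH:2]=[CH:5][S:1]1>>C/[CH:4]=[CH:2]/[CH:5]=[S:1]`. As drawn, from left to right, this step is a four-electron ring opening of a 2H-thiete. The ring of the reactant has four atoms, S1, C4, C2 and C5, and its carbon-carbon double bond joins C2 and C5, each of which carries one hydrogen. S1-C4 breaks, and the ring opens to a chain, a thioaldehyde. C2-C4 rises to a double bond, drawn trans, and C4 now bears the methyl group and one hydrogen. S1-C5 rises to a double bond, which leaves S1 terminal, and C5-C2 drops to a single bond.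

The geometries come from B3LYP-D3(BJ)/def2-SVP; the barriers, electronic energies in the gas phase, count from the reactant at its lowest located minimum. 26.7 kcal/mol at M06-2X/def2-TZVP, 26.5 kcal/mol at ωB97M-V/def2-TZVP: this step's barrier moves by -0.2 kcal/mol between the two. The median move among 106 steps of its class computed alike is 0.0 kcal/mol; eight of ten are found in the span from -0.2 kcal/mol to +0.6 kcal/mol: this step lies at the lower edge of that span. The class's median move is small, 0.0 kcal/mol, so it is the allowance that counts; the class's median added to the barrier at M06-2X/def2-TZVP estimates the barrier at ωB97M-V/def2-TZVP for a next step computed alike, 0.6 kcal/mol being the allowance: in eight of ten cases or more a counted step stayed within the allowance. With nothing added this step's barriers at M06-2X/def2-TZVP and at ωB97M-V/def2-TZVP lie 0.2 kcal/mol apart; counting the median in, the sum is 26.7 kcal/mol, the distance 0.2 kcal/mol: within the allowance. This step is itself among the 106 steps counted.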